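`CC[C@H:3]([C:6]#[CH:7])[OH:4]`

Student: How far is the barrier of this step corrected, and what margin do I keep for a further step of its kind?

Tutor: The ring of atoms in which the bonds change holds four atoms at the saddle point: C3, O4, C7 and C6. The step as drawn is `CC[C@H:3]([C:6]#[CH:7])[OH:4]>>CC[CH:3]=[C:6]=[CH:7][OH:4]`. In this step a carbon-oxygen bond forms, a carbon-oxygen bond breaks, a carbon-carbon single bond becomes a double bond and a carbon-carbon triple bond becomes a double bond; the steps of its class, steps that start from one molecule, taken from two public data sets and computed anew, all share this pattern of bonds between the same elements. Of a structure only the changing bonds, and which of them have an atom in common, decide on membership; 8 non-hydrogen atoms is the largest member's size.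

Let us read the reactant from the drawing. It is a single molecule, an alcohol with an alkyne end. C3 is a stereocentre and bears the hydroxyl group with O4, a hydrogen, an ethyl group and C6. C6 bears no hydrogen and is triple-bonded to C7, the alkyne end, which bears one hydrogen. The new bond O4-C7 forms at that end, and C3-O4 breaks. C6-C7 drops from a triple to a double bond, and C3-C6 rises to a double bond. The product is an allene with a hydroxyl group at one end: C6 stands between two double bonds and bears no hydrogen, C7 bears the hydroxyl group and a hydrogen, and C3 bears the ethyl group and a hydrogen.

In this class one molecule passes through the saddle point; its barriers here are measured from the minimum at the reactant end of the path, at B3LYP-D3(BJ)/def2-SVP, gas phase, on that level's own geometries and harmonic frequencies. To the electronic barrier is added the change in zero-point energy, the energy that a molecule's vibrations keep even at absolute zero. This step's barrier: 66.2 kcal/mol in electronic energy, 64.7 kcal/mol with zero-point energy; the correction is -1.5 kcal/mol. Counted over 33 of the class's steps, the correction has a median of -1.7 kcal/mol; the middle four fifths reach from -2.1 kcal/mol to -1.5 kcal/mol; the step told here lies at the upper end of that range. A margin of 0.4 kcal/mol around the electronic barrier less 1.7 kcal/mol took in at least four in five of these steps: keep it for a further step. Tried on this step: 66.2 kcal/mol with 1.7 kcal/mol taken off comes to 64.5 kcal/mol; the calculation gives 64.7 kcal/mol: 0.2 kcal/mol off, inside the margin.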